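On the ring of `O=c1o[cH:3][cH:4][cH:6][cH:5]1`, C3 is bonded to the ring oxygen, and C5 is bonded to the ring's carbonyl carbon. C4 and C6 lie between them, each with one hydrogen. On `O=C[C:1](F)=[CH2:8]`, C1 bears the fluorine and the formyl group, while C8 is a methylene end with two hydrogens. Of the two reacting ends on the ring, one sits beside oxygen and the other beside a carbonyl group; of the two reacting ends on the alkene, one holds both substituents and the other holds neither. The whole step is drawn as `O=c1o[cH:3][cH:4][cH:6][cH:5]1.O=C[C:1](F)=[CH2:8]>>O=C[C@@:1]1(F)[C@H:5]2C(=O)O[C@H:3]([CH:4]=[CH:6]2)[CH2:8]1`. The step drawn here, read from left to right, is a Diels-Alder reaction of a 2-pyrone with an alkene.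

Reading the two sides against each other, the new bonds are C5-C1 and C3-C8: the carbon beside the ring's carbonyl carbon joins the carbon with the fluorine, and the carbon beside the ring oxygen joins the methylene end. In the drawing, C6-C4 rises to a double bond, while C5-C6, C4-C3 and C1-C8 each drop to a single bond. The ester link stays whole and now spans C3 and C5 as a bridge, and a new carbon ring holds C1, C8, C3, C4, C6 and C5. The formyl group and the fluorine stay on C1.

The optimised transition state has the s-cis shape: the oxygen of the carbonyl group on C1 stands on the same side of its bond to C1 as the double bond C1-C8. Energies and bond orders come next. The setting, unless another is named: electronic energy, B3LYP-D3(BJ)/def2-SVP, the gas phase, with a barrier measured from the complex of the two partners. For the bonds, by bond order is meant the Wiberg bond order in the IAO basis.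

Where on the path does the transition state lie? 39% of the stretch of the path in which the bonds change lies before the transition state. Early or late is judged here by the bond orders: on average the two forming bonds have come 38% of their way at the transition state (early under 40%, late over 60%), which makes it early; the place on the way, in per cent of the stretch, is a second measure.

How high is that saddle point? The climb comes out as a barrier of 20.3 kcal/mol at B3LYP-D3(BJ)/def2-SVP in the gas phase, in electronic energy, above the complex of the two partners. Beside it stands a barrier of 23.9 kcal/mol at ωB97M-V/def2-TZVP//B3LYP-D3(BJ)/def2-SVP in the gas phase, in electronic energy, above the complex of the two partners.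

Do C5-C1 and C3-C8 change together, or one after the other? Along the path C3-C8 changes before C5-C1. The path has a single stage. C3-C8 has made half of its change by 39% of the stretch of the path in which the bonds change, and C5-C1 has made half of its change by 63% of that stretch.

The atoms to look at next are the pairs C5, C1 and C3, C8. 49% of the way along the stretch of the path in which the bonds change, the electronic energy at B3LYP-D3(BJ)/def2-SVP in the gas phase lies 18.4 kcal/mol above the complex of the two partners; C5-C1 measures 2.45 Å (bond order 0.32), C3-C8 measures 1.84 Å (0.68).

C5 and C1 remain the pair to watch, with C3 and C8 beside them. 96% of the way along that stretch, the energy lies at -9.4 kcal/mol; C5-C1 measures 1.79 Å (bond order 0.81), C3-C8 measures 1.55 Å (0.96). From the point at 96% of that stretch the energy has 8.9 kcal/mol yet to fall to the minimum at the product end of the path. The step comes to a -18.3 kcal/mol reaction energy at B3LYP-D3(BJ)/def2-SVP in the gas phase, in electronic energy, between the minima at the two ends of the path. B3LYP-D3(BJ)/def2-SVP puts this step's reaction energy too high: on the same geometries ωB97M-V/def2-TZVP gives -26.0 kcal/mol.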